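In `CS[C:1](=[S:4])[O:7][c:5]1ccc(C)cc1>>CS[C:1]([S:4][c:5]1ccc(C)cc1)=[O:7]` the drawing demands two things at C5: C5-S4 has to form and C5-O7 has to break. As drawn, from left to right, this step is a 1,3 shift of an aryl group from oxygen to sulfur in O-aryl thiono compounds.

Trust only what the drawing shows. On the left, C5 is a carbon of a six-membered ring, with a methyl group on the ring carbon opposite it. C5 is bonded to O7, O7 is bonded to C1, and C1 carries S4 through a double bond as well as a methylthio group. S4 and C5 share no bond there: the link between them runs through O7 and C1. On the right, the same ring hangs on S4, and O7 stands on C1 alone. The methylthio group stays on C1 on both sides, and the methyl group stays on the ring. At C1 the drawing changes bonds as well: O7-C1 rises to a double bond and C1-S4 drops to a single bond.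

A sceptic wants distances and bond orders at C5, O7 and S4, and the height of whatever lies between the two ends. A drawing holds none of these. The terms of every figure need stating: here the level is B3LYP-D3(BJ)/def2-SVP in the gas phase, energies are told in electronic energy and a barrier is measured from the minimum at the reactant end of the path, save where something else is named. Charges are IAO charges and bond orders are Wiberg bond orders in the IAO basis.

Where do C5, S4 and O7 stand near the start of the stretch in which the bonds change? Once 5% of the stretch of the path in which the bonds change lies behind, the electronic energy at B3LYP-D3(BJ)/def2-SVP in the gas phase has come to 18.8 kcal/mol above the minimum at the reactant end of the path; C5-S4 measures 2.59 Å (bond order 0.07), C5-O7 measures 1.49 Å (0.87).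

Between the two ends, C5 is the atom to watch. How high is the pass that C5 has to cross on its way from O7 to S4? The calculation gives a barrier of 41.0 kcal/mol in electronic energy above the minimum at the reactant end of the path at B3LYP-D3(BJ)/def2-SVP in the gas phase. Beside it stands a barrier of 42.6 kcal/mol in electronic energy above the minimum at the reactant end of the path at ωB97M-V/def2-TZVP//B3LYP-D3(BJ)/def2-SVP in the gas phase.

Where on the path does that transition state stand? The transition state comes at 47% of the stretch of the path in which the bonds change. Is one yardstick enough to place it? Early or late is judged here by the bond orders: on average the two forming and breaking bonds have come 53% of their way at the transition state (early under 40%, late over 60%), which makes it central; the place on the way, in per cent of the stretch, is a second measure. The path runs in one stage.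

The atoms to watch stay the same: C5, O7 and S4. What has become of C5-S4 and C5-O7 further along the stretch? Once 75% of the stretch of the path in which the bonds change lies behind, the electronic energy at B3LYP-D3(BJ)/def2-SVP in the gas phase has come to 29.4 kcal/mol above the minimum at the reactant end of the path; C5-S4 measures 2.15 Å (bond order 0.84), C5-O7 measures 2.13 Å (0.11).

The point at 75% of that stretch is not the path's end: its energy stands 42.9 kcal/mol above the minimum at the product end of the path. The calculation finds a reaction energy that comes to -13.5 kcal/mol in electronic energy between the minima at the two ends of the path at B3LYP-D3(BJ)/def2-SVP in the gas phase.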